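Let us put `C[c:8]1[n:3][c:4](N)[nH][c:5]1O` on the board and simply read it. We have a five-membered ring holding two nitrogens. C8 carries a methyl group and is bonded to N3 on one side and to C5 on the other. C5 carries a hydroxyl group and is bonded to the ring nitrogen that bears a hydrogen. C4 sits between N3 and that same nitrogen, and it carries an amino group. So every ring carbon has a substituent, and C4 and C5 are both neighbours of one nitrogen while having no bond to each other.

Now the product, `C[C:8]1=[N:3][C:4]2(N)N[C:5]12O`. The new bond C5-C4 forms across the ring, and with the nitrogen between them these two carbons now close a small ring fused onto what remains of the old one. In the drawing C8-N3 rises to a double bond. C4 and C5 each end with four single bonds, the amino group and the hydroxyl group still attached. At the saddle point the reacting atoms C4 and C5 form a ring of three atoms with the bridging nitrogen.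

The geometries of the saddle point and of the minima on both sides come from B3LYP-D3(BJ)/def2-SVP, and every other level we look at is a single point on them. What do we want to know? How high is the climb to this saddle point? How high does the product lie above the reactant? And by how much does each number move when the level changes?

Before any energy goes on the board we fix the convention: unless something else is named, an energy here is an electronic energy at B3LYP-D3(BJ)/def2-SVP in the gas phase, and a barrier is counted from the minimum at the reactant end of the path.

For the height of the climb, the calculation gives a barrier of 86.5 kcal/mol in electronic energy above the minimum at the reactant end of the path at B3LYP-D3(BJ)/def2-SVP in the gas phase. Next we write a barrier of 86.3 kcal/mol in electronic energy above the minimum at the reactant end of the path at B3LYP/def2-SVP//B3LYP-D3(BJ)/def2-SVP in the gas phase. Going on along the list, the calculation gives a barrier of 82.1 kcal/mol in electronic energy above the minimum at the reactant end of the path at M06-2X/def2-TZVP//B3LYP-D3(BJ)/def2-SVP in the gas phase. The fourth entry is a barrier of 81.5 kcal/mol in electronic energy above the minimum at the reactant end of the path at ωB97M-V/def2-TZVP//B3LYP-D3(BJ)/def2-SVP in the gas phase.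

Now the two ends of the path. The calculation gives a reaction energy in electronic energy between the minima at the two ends of the path at B3LYP-D3(BJ)/def2-SVP in the gas phase that comes to 75.5 kcal/mol. Beside it stands a reaction energy in electronic energy between the minima at the two ends of the path at B3LYP/def2-SVP//B3LYP-D3(BJ)/def2-SVP in the gas phase that comes to 75.1 kcal/mol. Then comes a reaction energy in electronic energy between the minima at the two ends of the path at M06-2X/def2-TZVP//B3LYP-D3(BJ)/def2-SVP in the gas phase that comes to 70.3 kcal/mol. The fourth calculation gives a reaction energy in electronic energy between the minima at the two ends of the path at ωB97M-V/def2-TZVP//B3LYP-D3(BJ)/def2-SVP in the gas phase that comes to 68.5 kcal/mol.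

That leaves the shifts of the barrier, in the same order of levels. Set against B3LYP-D3(BJ)/def2-SVP, B3LYP/def2-SVP//B3LYP-D3(BJ)/def2-SVP moves the barrier, counted from the minimum at the reactant end of the path, by 0.2 kcal/mol, which counts as about the same, both in electronic energy in the gas phase. Set against B3LYP-D3(BJ)/def2-SVP, M06-2X/def2-TZVP//B3LYP-D3(BJ)/def2-SVP lowers the barrier, counted from the minimum at the reactant end of the path, by 4.4 kcal/mol, both in electronic energy in the gas phase. Set against B3LYP-D3(BJ)/def2-SVP, ωB97M-V/def2-TZVP//B3LYP-D3(BJ)/def2-SVP lowers the barrier, counted from the minimum at the reactant end of the path, by 5.0 kcal/mol, both in electronic energy in the gas phase.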